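What could the forecaster see, and what not? It saw the drawn structures, the list of bonds that change, and the method to be used. It saw no energy, no distance and no charge from the calculation. The reaction is `[O:3]=[CH2:5].C1CC[C:4](=[O+:8][O-:2])C1>>C1CC[C:4]2(C1)[O:3][CH2:5][O:2][O:8]2`, and partner A is `[CH2:5]=[O:3]`, which bears O3 and C5, and partner B is `[O-:2][O+:8]=[C:4]1CCCC1`, which bears O2, C4 and O8. As drawn, C4-O3 forms and O2-C5 forms, and a five-membered ring results in which C4 is the spiro atom shared with the cyclopentane ring. No bond breaks.

From this the forecaster reasoned toward four answers. It reasoned that two weak pi systems and a charge-separated fragment would be traded for a stable ring, so that the step should release much energy. The forecaster inferred that the transition state would therefore be early, with both forming bonds still long. The forecaster thought the negatively charged outer oxygen O2 would be the nucleophilic end, and it thought the unsubstituted carbon C5 would be an open and electrophilic target. The O2-C5 contact was therefore expected to be the closer of the two. The forecaster judged the C4-O3 contact to be the weaker interaction, and it expected that distance to be considerably longer. On the barrier, the forecaster argued that the two alkyl arms on C4 should stabilise partner B somewhat. The forecaster assumed that the reactivity of partner A and the large driving force would keep the climb from the complex small.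

What has to be known before anything else? Whether the stationary point is a proper saddle. The optimised structure has a single imaginary frequency of 139i cm-1. Which atoms move in that mode? C4-O3 makes up 46% of the stretching of the two forming bonds in the imaginary mode, and O2-C5 makes up 54% of the stretching of the two forming bonds in the imaginary mode.

How far apart are the reacting atoms there? For the contact at the spiro carbon the calculation finds a C4-O3 distance of 2.31 Å at the transition state. The forecast of 2.40 Å for C4-O3 was 0.09 Å too long, which counts as a hit. The other contact comes out with an O2-C5 distance of 2.11 Å. On this distance, the forecast of 2.05 Å for O2-C5 was 0.06 Å too short, which counts as a hit. For scale, the finished ring has a C4-O3 distance of 1.43 Å at the product end of the path and an O2-C5 distance of 1.41 Å.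

Distances alone do not say how much bonding there is. A definition is needed here: by bond order is meant the Wiberg bond order in the IAO basis, by charge the IAO charge, at B3LYP-D3(BJ)/def2-SVP. With it, the saddle point shows a bond order of 0.12 for C4-O3 at the transition state and a bond order of 0.30 for O2-C5. The two bonds marked as weakening keep a bond order of 1.45 for C4-O8 and a bond order of 1.68 for O3-C5. How much of the whole change is that? The two forming bonds have made 11% of their change in bond order on average. As to where the saddle lies along the path, the blind forecast that the transition state would be early holds: this is an early transition state.

Does charge pass between the fragments? Partner A has taken up 0.15 e of charge at the transition state. The frontier orbitals can be asked about the direction: the gap from the HOMO of partner A to the LUMO of partner B at B3LYP-D3(BJ)/def2-SVP, 5.7 eV, is larger than the gap from the HOMO of partner B to the LUMO of partner A at B3LYP-D3(BJ)/def2-SVP, 4.7 eV.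

Only now the energies, and they need a convention: the level is ωB97M-V/def2-TZVP//B3LYP-D3(BJ)/def2-SVP in the gas phase and the energies are given in electronic energy, unless something else is named; a barrier is counted from the complex of the two partners. What does the ring closure release? The path ends give a reaction energy of -41.1 kcal/mol in electronic energy between the minima at the two ends of the path at ωB97M-V/def2-TZVP//B3LYP-D3(BJ)/def2-SVP in the gas phase. What does it cost to bend the partners into shape? The electronic distortion energy of partner A at B3LYP-D3(BJ)/def2-SVP in the gas phase, 2.7 kcal/mol, is smaller than that of partner B, 5.2 kcal/mol. Against that cost stands an electronic interaction energy of -21.8 kcal/mol between the two distorted partners at the transition state at B3LYP-D3(BJ)/def2-SVP in the gas phase. Counted from the free molecules, the geometry level yields a barrier in electronic energy above the separated molecules at B3LYP-D3(BJ)/def2-SVP in the gas phase that comes to -13.8 kcal/mol. How high is the climb from the complex? The computed answer is a barrier in electronic energy above the complex of the two partners at ωB97M-V/def2-TZVP//B3LYP-D3(BJ)/def2-SVP in the gas phase that comes to 0.4 kcal/mol. The blind forecast of 6.0 kcal/mol for the barrier in electronic energy above the complex of the two partners at ωB97M-V/def2-TZVP//B3LYP-D3(BJ)/def2-SVP in the gas phase was 5.6 kcal/mol too high.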